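The cyanomethyl member: `CC(=O)[N-:9][N+:1](C)=[CH2:8].C[C:5]#[C:3]CC#N>>CC(=O)[N:9]1[N:1](C)[CH2:8][C:3](CC#N)=[C:5]1C`

The 3-furyl member: `CC(=O)[N-:9][N+:1](C)=[CH2:8].C[C:5]#[C:3]c1ccoc1>>CC(=O)[N:9]1[N:1](C)[CH2:8][C:3](c2ccoc2)=[C:5]1C`

Each of the two reactions drawn here, read from left to right, is a 1,3-dipolar cycloaddition of an azomethine imine to an alkyne.

Same in both: the azomethine imine. N9 carries an acetyl group and the formal negative charge; it is bonded to N1, which carries a methyl group, the formal positive charge and a double bond to the methylene carbon C8. The alkyne side also shares a lot: a triple bond between C3 and C5, with a methyl group on C5.

Two bonds form in both members: C8-C3 and N9-C5. C8-N1 drops to a single bond. C3-C5, triple in the alkyne, is a double bond in the product. The nitrogen-nitrogen bond stays, and every atom of both reactants ends up in the one product.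

The one change sits on C3, an atom that gains a bond. The cyanomethyl member has a methylene carrying a cyano group there, attached to C3 through the methylene carbon. The 3-furyl member has a furan ring there, attached directly to C3 through a ring carbon one atom removed from the ring oxygen.

Each product is a neutral five-membered ring with two neighbouring nitrogens and one carbon-carbon double bond. Going round it: N9, N1, C8, C3, C5, back to N9. N9 keeps its acetyl group, N1 and C5 their methyl groups, and C3 holds the changed group on the ring double bond.

One set of geometries, from B3LYP-D3(BJ)/def2-SVP, serves both kinds of energy, and the harmonic frequencies come from there too; the zero of both barriers is the separated molecules; the numbers compared are barriers at B3LYP-D3(BJ)/def2-SVP in the gas phase; a gap is called only where it is larger than 1.0 kcal/mol; for the free energies every molecule counts as an ideal gas at 1 atm and 298.15 K; two freely moving molecules have become one body at the saddle point, which trades translation and rotation for vibration, and the free energy counts this trade where the electronic energy does not.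

The cyanomethyl member's barrier stands at 8.1 kcal/mol and the 3-furyl member's at 10.7 kcal/mol in electronic energy: the cyanomethyl member has the lower barrier, by 2.6 kcal/mol.

In free energy the barrier is 23.9 kcal/mol for the cyanomethyl member and 26.2 kcal/mol for the 3-furyl member; the gap is 2.3 kcal/mol, and the lower barrier is the cyanomethyl member's.

With the change of the kind of energy the cyanomethyl member's barrier moves by +15.8 kcal/mol and the 3-furyl member's by +15.5 kcal/mol; the gap, the 3-furyl member's barrier less the cyanomethyl member's, goes from +2.6 kcal/mol to +2.3 kcal/mol: a move of 0.3 kcal/mol.

For the 150 pairs counted in this class, which 171 reactions make up, a single barrier moves by a median of 13.8 kcal/mol, the gap of a pair by a median of 0.6 kcal/mol, signs left aside; eight of ten gaps stay within 1.0 kcal/mol; the order that is called in electronic energy, in 104 pairs, stands in free energy in 91, is turned round in none and is too close to call in 13; this pair is among those counted.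

If a further pair of this class is in question, the gap in electronic energy stands for the gap in free energy, give or take 1.0 kcal/mol in eight cases of ten; a barrier by itself moves by 13.8 kcal/mol in the median, at least twice as far as a gap (0.6 kcal/mol); what is counted is what the change of the kind of energy does to a pair's gap, not the error of the harmonic treatment.

For this pair the gap's move is 0.3 kcal/mol: within the 1.0 kcal/mol that covers eight cases of ten; the pair's order holds: the cyanomethyl member has the lower barrier in electronic energy and in free energy.

How often such an estimate holds was counted on some computed cases of the class; for further cases it may hold less often.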